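In the reaction `C[N:9]=[C:8]=Nc1c(F)c(F)c(F)c(F)c1F.[O:6]=[CH:7][OH:2]>>C[NH:9]/[C:8](=N/c1c(F)c(F)c(F)c(F)c1F)[O:6][CH:7]=[O:2]`, a methyl group sits on N9, and C8, the central carbon of the carbodiimide, is double-bonded to N9 and to another nitrogen, which carries a pentafluorophenyl ring with five fluorine atoms. The partner is formic acid: C7 bears one hydrogen, a double bond to O6 and a single bond to O2, and O2 bears H2. The step drawn here, read from left to right, is an addition of a carboxylic acid to a carbodiimide over a ring of six, giving the O-acylisourea.

Two bonds form and one breaks between these molecules. The bond O2-H2 breaks, and H2 passes to N9, where the new bond N9-H2 forms. The hydrogen-free oxygen of the acid, O6, is the atom that attaches to the carbodiimide, and the new bond C8-O6 forms at the central carbon. The two oxygens of the acid therefore have different partners as drawn: O2 gives up H2, and O6 takes up C8. On the carbodiimide side, N9-C8 drops to a single bond. On the acid side, O6-C7 drops to a single bond and C7-O2 rises to a double bond. In the product, O6 links C7 to C8, O2 is the carbonyl oxygen on C7, and N9 bears the former H2 beside its methyl group.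

Gas phase, electronic energies, barriers from the separated molecules; the geometries come from B3LYP-D3(BJ)/def2-SVP. This step's barrier is 8.2 kcal/mol at B3LYP/def2-SVP and 3.3 kcal/mol at B3LYP-D3(BJ)/def2-SVP: it moves by -4.9 kcal/mol. That move has a median of -4.8 kcal/mol in its class (53 steps computed alike) and runs from -5.6 kcal/mol to -4.3 kcal/mol in eight of ten: this step lies inside that span. For a next step computed alike, put the B3LYP-D3(BJ)/def2-SVP barrier at the B3LYP/def2-SVP barrier plus the class's median, allowance 0.8 kcal/mol: of the steps counted, eight of ten or more bear that out. With nothing added this step's barriers at B3LYP/def2-SVP and at B3LYP-D3(BJ)/def2-SVP lie 4.9 kcal/mol apart; after the median is added the sum, 3.4 kcal/mol, stands 0.1 kcal/mol away, within the allowance. This step is itself among the 53 steps counted.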